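`C[C@]1(C=O)C[C@:2]2(C)[N:8]=[CH:9][C@H:5]1[N:3]=[N:4]2>>C[C@]1(C=O)C[C:2](C)=[N:8][CH:9]=[CH:5]1.[N:3]#[N:4]`

`CC[C@@]1(C)C[C@:2]2(C)[N:8]=[CH:9][C@H:5]1[N:3]=[N:4]2>>CC[C@@]1(C)C[C:2](C)=[N:8][CH:9]=[CH:5]1.[N:3]#[N:4]`

As drawn, from left to right, either reaction is a retro-Diels-Alder loss of dinitrogen from the bridged adduct of an azine and an alkene or allene.

The single change between the two structures: the formyl member has a formyl group where the ethyl member has an ethyl group. Everything else in the two drawings is shared. Each reactant is a bicycle, with two bridgehead carbons joined by three bridges of two atoms each. The bridgeheads are C2, which carries a methyl group, and C5, which carries a hydrogen. One bridge is the double bond N4-N3, with N4 on C2 and N3 on C5. The second bridge is the double bond C9-N8, with N8 on C2 and C9 on C5. The third bridge has no labelled atoms: a methylene on C2, then a quaternary carbon on C5. That quaternary carbon holds a methyl group and the changed group, so the formyl or ethyl group sits next to C5, a reacting atom. In both members C2-N4 and N3-C5 break, and no bond forms. C2-N8 rises to a double bond, and C5-C9 rises to a double bond. C9-N8 drops to a single bond. N4-N3 rises to the triple bond of dinitrogen. The products are dinitrogen and a monocycle. That ring is six-membered, with five carbons and one nitrogen, and its quaternary carbon still holds the methyl group and the formyl or ethyl group.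

Either member's barrier starts from the reactant at its lowest located minimum; one set of geometries, from B3LYP-D3(BJ)/def2-SVP, serves both levels; which barrier is the lower is said only for gaps over 1.0 kcal/mol; the barriers are given in electronic energy, in the gas phase.

At B3LYP-D3(BJ)/def2-SVP the calculation gives 6.9 kcal/mol for the formyl member and 8.0 kcal/mol for the ethyl member; the formyl member's is the lower by 1.1 kcal/mol.

At B3LYP-D3(BJ)/def2-TZVP the barrier is 5.5 kcal/mol for the formyl member and 6.6 kcal/mol for the ethyl member, a gap of 1.1 kcal/mol with the formyl member as the lower.

Between B3LYP-D3(BJ)/def2-SVP and B3LYP-D3(BJ)/def2-TZVP the two barriers move by -1.4 kcal/mol (the formyl member) and -1.4 kcal/mol (the ethyl member): taken as the ethyl member's barrier less the formyl member's, the gap is +1.1 kcal/mol before the change and after, the same to the tenth.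

Among 416 counted pairs that 385 reactions of the class form, the median size of a barrier's move is 1.3 kcal/mol, that of a gap's move 0.1 kcal/mol; 0.3 kcal/mol or less is the move of eight gaps in ten; taken over the 71 pairs whose gap is called at B3LYP-D3(BJ)/def2-SVP: the same order at B3LYP-D3(BJ)/def2-TZVP in 55, the other order in none, too close to call in 16; this pair is one of those counted.

With a further pair of the class in view, the gap at B3LYP-D3(BJ)/def2-SVP carries over to B3LYP-D3(BJ)/def2-TZVP as it is, within 0.3 kcal/mol in eight cases of ten; a barrier by itself moves by 1.3 kcal/mol in the median, at least twice as far as a gap (0.1 kcal/mol); these numbers are on the change of level alone, not on how true either level is.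

Worked on this pair: a move of 0.0 kcal/mol, within the allowance of 0.3 kcal/mol; the order of the two holds, with the formyl member the lower at B3LYP-D3(BJ)/def2-SVP as at B3LYP-D3(BJ)/def2-TZVP.

How often such an estimate holds was counted on some computed cases of the class; for further cases it may hold less often.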